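Bonds to settle in `C[CH-:8][S@@+:4](C)[C:3](C)(C)[CH3:1]>>C[CH2:8][S:4]C.C[C:3](C)=[CH2:1]`: H1-C8 on the making side, H1-C1 and C3-S4 on the breaking side. As drawn, from left to right, this step is an alpha',beta elimination of a free sulfonium ylide over five centres, the ylide carbon taking the beta hydrogen, giving an alkene and a sulfide. On the left stands one molecule, `C[CH-:8][S@@+:4](C)[C:3](C)(C)[CH3:1]`, with a formal positive charge on S4 and a formal negative charge on C8. S4 is drawn as a stereocentre and carries C8, a methyl group and C3, the quaternary carbon of the tert-butyl group. C8 has a methyl group and one hydrogen of its own. H1 starts out on C1, one of the three methyl carbons of the tert-butyl group. On the right stand two uncharged molecules. One is `C[CH2:8][S:4]C`, ethyl methyl sulfide, where C8 is the methylene carbon of the ethyl group and holds the former H1, and S4 is a sulfide sulfur with no formal charge and no stereocentre drawn. The other is `[CH2:1]=[C:3](C)C`, isobutene, where C1-C3 rises to a double bond: C1 is the methylene end, and C3 is the end with two methyl groups.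

Everything here is at B3LYP-D3(BJ)/def2-SVP in the gas phase, the geometries and harmonic frequencies too; both reaction energies are differences between the separate, relaxed molecules of the two sides, product side less reactant side; in this class one molecule becomes two; each species counts as an ideal gas at 1 atm, 298.15 K; what is called the entropy term is minus the temperature times the change of entropy: plus where entropy is lost, minus where it is gained. This step's reaction energy is -33.1 kcal/mol in electronic energy and -46.3 kcal/mol in free energy: a correction of -13.2 kcal/mol. The entropy term alone comes to -12.5 kcal/mol: two molecules move and turn freely where one did, and what was vibration is now free motion; beside the entropy term stands -0.7 kcal/mol of zero-point energy and thermal enthalpy. Leaving the class aside and counting all 8,900 computed steps in which one molecule becomes two, none larger than 27 non-hydrogen atoms, the corrections have their median at -15.2 kcal/mol; -17.1 kcal/mol to -13.4 kcal/mol holds four in five; without a class to go by, the rule by the count of molecules gives the estimate: the electronic reaction energy less 15.2 kcal/mol, with a margin of 1.9 kcal/mol. That margin comes from the steps counted, most of which lose a small molecule, and does not hold for every class: many steps that split a molecule take off about 18 kcal/mol. Among 62 counted steps of this class the median correction is -13.0 kcal/mol; -13.9 kcal/mol to -12.0 kcal/mol holds four in five; this step lies inside that range. The class's rule gives a further step's reaction energy in free energy as its electronic reaction energy less 13.0 kcal/mol, and its margin is 1.0 kcal/mol (how far that range reaches from its median: at least four in five of the counted steps stay within that margin); such a margin covers the correction alone and says nothing of how accurate either reaction energy is. Worked on this step, the rule by the count of molecules gives -48.3 kcal/mol; the calculation has -46.3 kcal/mol; the two lie 2.0 kcal/mol apart, outside the count's margin of 1.9 kcal/mol. The class's rule, worked likewise: -33.1 kcal/mol less 13.0 kcal/mol gives -46.1 kcal/mol, and that lies 0.2 kcal/mol from the computed -46.3 kcal/mol, inside the class's margin of 1.0 kcal/mol; here the class's rule comes nearer.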